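`C[B@@H-:8](C1OCCO1)[N+:7](C)=[CH2:9]>>C[B:8](C1OCCO1)[N:7](C)[CH3:9]`

`C[B@H-:8](Cc1ccccc1)[N+:7](C)=[CH2:9]>>C[B:8](Cc1ccccc1)[N:7](C)[CH3:9]`

As drawn, from left to right, either reaction is a hydride shift from boron to carbon in the Lewis adduct of a borane and an imine.

One group separates the two: the 1,3-dioxolan-2-yl member has a 1,3-dioxolan-2-yl group on boron B8 where the benzyl member has a benzyl group. The 1,3-dioxolan-2-yl group is a five-membered ring of three carbons and two oxygens, attached through the carbon that stands between the oxygens. The benzyl group is a methylene carbon carrying a phenyl ring, attached through that methylene carbon. In each reactant, B8 carries four substituents: that group, a methyl group, the hydrogen H8 and the nitrogen N7. B8 bears the negative formal charge. N7 bears the positive formal charge; it carries a methyl group and is doubly bonded to the methylene carbon C9. Both members undergo the same change: the B8-H8 bond breaks, the new H8-C9 bond forms, and C9-N7 drops to a single bond. B8 and N7 stay joined. The changed group sits directly on B8, the atom that gives up H8, and its own bond to B8 stays intact. In each product, B8 and N7 are neutral. B8 holds the group, a methyl group and N7, and N7 is a dimethylamino nitrogen, with C9 now a methyl group that holds the former H8.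

The geometries come from the gas phase for both media; which barrier is the lower is said only for gaps over 1.0 kcal/mol; all barriers here are electronic energies from one level, B3LYP-D3(BJ)/def2-SVP; for either member a barrier is the height above the reactant at its lowest located minimum.

In the gas phase the calculation gives 32.2 kcal/mol for the 1,3-dioxolan-2-yl member and 30.3 kcal/mol for the benzyl member; the benzyl member's is the lower by 1.9 kcal/mol.

The barriers in a conductor-like polarizable continuum model of acetonitrile are 33.5 kcal/mol for the 1,3-dioxolan-2-yl member and 32.8 kcal/mol for the benzyl member; with 0.7 kcal/mol between the two, the barriers are too close to call.

Set against the gas phase, the conductor-like model of acetonitrile moves the 1,3-dioxolan-2-yl member's barrier by +1.3 kcal/mol and the benzyl member's by +2.5 kcal/mol; with its sign, as the benzyl member's barrier less the 1,3-dioxolan-2-yl member's, the gap reads -1.9 kcal/mol and then -0.7 kcal/mol: a move of 1.2 kcal/mol.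

Across 115 counted pairs of 80 reactions in this class, the sizes of the moves have these medians: 2.7 kcal/mol for a barrier, 0.5 kcal/mol for a gap; for eight of ten gaps the move is 1.0 kcal/mol or less; where the gap is called in the gas phase, in 75 pairs, the order holds in the conductor-like model of acetonitrile in 65, turns in none and is too close to call in 10; this pair is among those counted.

If a further pair of this class is in question, the gap in the gas phase stands for the gap in the conductor-like model of acetonitrile, give or take 1.0 kcal/mol in eight cases of ten; a barrier by itself moves by 2.7 kcal/mol in the median, at least twice as far as a gap (0.5 kcal/mol); what is counted is how the change of medium carries through a pair, not the error of the continuum model.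

The gap of this pair moves by 1.2 kcal/mol, which lies beyond the 1.0 kcal/mol of eight in ten; and the order that is called in the gas phase cannot be called in the conductor-like model of acetonitrile.

How often such an estimate holds was counted on some computed cases of the class; for further cases it may hold less often.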